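The groups at the reacting atoms can be read from the drawn reaction, `C[CH:2]=[N+:6]=[N-:7].C/[CH:9]=[N:5]/c1ccc(Cl)cc1>>C[C@@H:2]1[N:6]=[N:7][N:5](c2ccc(Cl)cc2)[C@@H:9]1C`. The diazo partner `C[CH:2]=[N+:6]=[N-:7]` holds a chain of three atoms: C2, N6 and N7. C2 carries one methyl group and one hydrogen. N6 bears the formal positive charge and N7 the formal negative charge, and N7 carries no substituent. The imine partner `C/[CH:9]=[N:5]/c1ccc(Cl)cc1` has a carbon-nitrogen double bond between C9 and N5. C9 carries one methyl group and one hydrogen, the same pair of substituents as C2. N5 carries a phenyl ring, attached directly, and that ring has a chlorine atom para to N5. The chlorine is attached to none of the reacting atoms. The step drawn here, read from left to right, is a 1,3-dipolar cycloaddition of a diazo compound to an imine.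

The product `C[C@@H:2]1[N:6]=[N:7][N:5](c2ccc(Cl)cc2)[C@@H:9]1C` contains a ring of five atoms, which runs from C2 through N6, N7, N5 and C9 and back to C2. Three nitrogen atoms stand in a row in this ring, and the two carbon atoms stand side by side. Two bonds form. The new bond C2-C9 joins the two carbon atoms that carry the methyl groups. The new bond N7-N5 joins the end nitrogen of the diazo chain to the imine nitrogen. C2-N6 drops to a single bond, and C9-N5 drops to a single bond. N6-N7 is drawn as a double bond on both sides of the arrow. The formal charges on N6 and N7 are absent from the product as drawn. Each substituent stays on its atom: C2 and C9 each keep a methyl group and a hydrogen, and both are drawn as stereocentres in the product. N5 keeps the chlorophenyl group and now has three single bonds, to N7, to C9 and to that ring. N6 is bonded to C2 and N7 and carries no substituent. At the saddle point the reacting atoms form a ring of five atoms.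

How far a bond has come means the share that it has made of its change in Wiberg bond order between the path's two ends; energies are electronic, at B3LYP-D3(BJ)/def2-SVP, in the gas phase, counted from the complex of the two partners. The step has a barrier of 18.2 kcal/mol and a reaction energy of -21.6 kcal/mol. The saddle point has C2-C9 at 2.03 Å (bond order 0.47) and N7-N5 at 2.37 Å (bond order 0.22). On the mean the two forming bonds have come 34% of their way at the saddle point; the 53 steps of its class computed alike show a median of 37%, eight of ten between 33% and 41%: this step lies at the lower edge of that span, within a point of its end. Up to a reaction energy of -14.6 kcal/mol, their median, these steps make up the more downhill half, with saddle points at a median of 34%; the other half at 40%: in this class the bonds have come less far at the saddle points of the more downhill steps; this step is of the more downhill half. Three classes computed alike, in the order of their median reaction energies, each with that median and with the median of how far the bonds have come at its saddle points: 59 steps of the kind a 1,3-dipolar cycloaddition of a nitrile oxide to a nitrile: -52.5 kcal/mol, 21%; this step's own class, 53 steps: -14.6 kcal/mol, 37%; 509 steps of the kind a Cope rearrangement: -2.0 kcal/mol, 49%. Of every 100 steps of this step's class 60 have the bond in C2-C9's place further along at the saddle point, 0 the one in N7-N5's place, and in 40 the two are level or no call can be made; in this step C2-C9 is the further along. Eight of ten or more of the steps of this step's class keep within 4 points of its median; allow for as much on a next step of the class; less far the more downhill that next step is.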